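`COC[C:6]1=[CH:2][C:1](=O)[C@@H:8]1[Si](C)(C)C>>COC/[C:6]([CH:2]=[C:1]=O)=[CH:8]\[Si](C)(C)C`

`C[Si](C)(C)[C@H:8]1[C:1](=O)[CH:2]=[C:6]1c1ccco1>>C[Si](C)(C)/[CH:8]=[C:6](\c1ccco1)[CH:2]=[C:1]=O`

Read from left to right, both reactions drawn here are of one class: each is an electrocyclic ring opening of a cyclobutenone to a vinylketene.

Same in the methoxymethyl member and the 2-furyl member: a four-membered ring holding a ketone carbonyl and one ring double bond, with a trimethylsilyl group on the saturated ring carbon. Labelled, the ring runs C1, C2, C6, C8 and closes back onto C1. C1 is the carbonyl carbon, C2 carries a hydrogen and is double-bonded to C6, and C8 carries a hydrogen and the trimethylsilyl group. One bond breaks, C1-C8, and none forms. In the same step C1-C2 rises to a double bond, C6-C8 rises to a double bond, and C2-C6 drops to a single bond. The one changed group stands on C6, which is bonded to C8, an end of the breaking bond. In the methoxymethyl member it is attached through its methylene carbon, which bears the methoxy oxygen. In the 2-furyl member the group is a five-membered ring with one oxygen, attached through a carbon next to that oxygen. Each product is an open-chain vinylketene: C1 is the ketene carbon, double-bonded to its oxygen and to C2, and C6 bears the changed group and is double-bonded to C8, which still holds the trimethylsilyl group.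

One set of geometries, from the gas phase, serves both media; either member's barrier starts from the reactant at its lowest located minimum; which barrier is the lower is said only for gaps over 1.0 kcal/mol; the barriers are given in electronic energy, all of them at B3LYP-D3(BJ)/def2-SVP. The barriers in the gas phase are 26.0 kcal/mol for the methoxymethyl member and 24.2 kcal/mol for the 2-furyl member; the 2-furyl member's is the lower by 1.8 kcal/mol. In a conductor-like polarizable continuum model of acetonitrile one finds a barrier of 27.6 kcal/mol for the methoxymethyl member and of 25.9 kcal/mol for the 2-furyl member: the 2-furyl member has the lower barrier, by 1.7 kcal/mol. From the gas phase to the conductor-like model of acetonitrile the methoxymethyl member's barrier moves by +1.6 kcal/mol and the 2-furyl member's by +1.7 kcal/mol; with its sign, as the 2-furyl member's barrier less the methoxymethyl member's, the gap reads -1.8 kcal/mol and then -1.7 kcal/mol: a move of 0.1 kcal/mol. With 350 pairs of 307 reactions of this class counted, a barrier's move has a median size of 1.4 kcal/mol, a gap's move one of 0.4 kcal/mol, and eight of ten gaps move by no more than 0.7 kcal/mol; where the gap is called in the gas phase, in 237 pairs, the order holds in the conductor-like model of acetonitrile in 213, turns in none and is too close to call in 24; this pair is one of those counted. Where a further pair of the class comes in, the gap in the gas phase carries over to the conductor-like model of acetonitrile as it is, within 0.7 kcal/mol in eight cases of ten; the barriers themselves move at least twice as far: 1.4 kcal/mol in the median against 0.4 kcal/mol; what is counted is what the change of medium does to a pair's gap, not the error of the continuum model. Worked on this pair: a move of 0.1 kcal/mol, within the allowance of 0.7 kcal/mol; the 2-furyl member has the lower barrier in the gas phase and in the conductor-like model of acetonitrile alike: the order holds.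

How often such an estimate holds was counted on some computed cases of the class; for further cases it may hold less often.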